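When the alkyne `[CH:7]#[C:1]Cc1ncco1` meets the sulfenic acid `C[S:5][OH:3]`, which carbon of the triple bond takes the sulfur on the path with the smaller barrier?

Start with the drawing. The alkyne offers two candidates: C1, the inner carbon, joined through a methylene group to the five-membered ring, and C7, the terminal carbon, which carries its own hydrogen. The acid has S5 bound to a methyl group and to O3, and O3 carries H3. Either way, H3 has to leave O3 for one carbon of the triple bond, and S5 has to bond to the other carbon.

First option, as drawn: `c1coc(C[C:1]#[CH:7])n1.C[S:5][OH:3]>>C[S@@:5]([C:1](Cc1ncco1)=[CH2:7])=[O:3]`. Here C1-S5 forms, C7-H3 forms and O3-H3 breaks, all in the same step, and C7-C1 drops to a double bond while O3-S5 rises to a double bond. The product is `C=C(Cc1ncco1)[S@](C)=O`, with sulfur on the inner carbon and a methylene end beside it.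

Second option: `c1coc(C[C:1]#[CH:7])n1.C[S:5][OH:3]>>C[S@:5](/[CH:7]=[CH:1]/Cc1ncco1)=[O:3]`. The two carbons swap roles. C7-S5 forms, C1-H3 forms and O3-H3 breaks, again in the same step, and C1-C7 drops to a double bond while O3-S5 rises to a double bond. The product `C[S@@:5](=[O:3])/[CH:7]=[CH:1]/Cc1ncco1` has sulfur on the terminal carbon. In both products O3 stays on S5.

Open questions, then. How far has each bond come at each transition state? How high is each barrier? And what sets the two saddle points apart?

A note on terms: by bond order is meant the Wiberg bond order in the IAO basis, at B3LYP-D3(BJ)/def2-SVP.

Take the path with sulfur on C1, and begin with the new sulfur-carbon bond: C1-S5 has covered 46% of the way to its product bond order at the transition state of the sulfur at more substituted carbon path. For the hydrogen in transit, C7-H3 has covered 36% of the way to its product bond order, and O3-H3 has covered 37% of the way to its product bond order. Are the two bonds to H3 level with each other? At the transition state of the sulfur at more substituted carbon path, O3-H3 and C7-H3 are about equally far along.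

Now the path with sulfur on C7. For the new sulfur-carbon bond, C7-S5 has covered 48% of the way to its product bond order at the transition state of the sulfur at less substituted carbon path. For the hydrogen in transit, C1-H3 has covered 36% of the way to its product bond order, and O3-H3 has covered 30% of the way to its product bond order.

Next, the heights of the two saddle points. What follows is electronic energy at ωB97M-V/def2-TZVP on geometries from B3LYP-D3(BJ)/def2-SVP in the gas phase, with each barrier counted from the separated molecules, wherever nothing else is named. In the calculation, going from the sulfur at more substituted carbon path to the sulfur at less substituted carbon path raises the barrier in electronic energy above the separated molecules at ωB97M-V/def2-TZVP//B3LYP-D3(BJ)/def2-SVP in the gas phase by 4.6 kcal/mol, from 10.2 kcal/mol to 14.8 kcal/mol. On the fork itself, the sulfur at more substituted carbon path is favoured over the sulfur at less substituted carbon path, of the paths computed.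

What sets the two transition states apart? Start with where each one stands overall. The transition state is early in both paths, and the mean share of their change in bond order that the three forming and breaking bonds have made at the transition state of the sulfur at more substituted carbon path, 39%, and that at the transition state of the sulfur at less substituted carbon path, 38%, are about the same.

Bond by bond, the breaking bond is the place to look next. The share of its change in bond order that O3-H3 has made at the transition state of the sulfur at less substituted carbon path, 30%, is smaller than that at the transition state of the sulfur at more substituted carbon path, 37%.

How do the sulfur-carbon bond and the breaking bond stand against each other on the path with sulfur on C7? At the transition state of the sulfur at less substituted carbon path, C7-S5 is further along than O3-H3.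

How evenly do the three bonds move on each path? The path with sulfur on C1 shows a synchronicity of 0.92 at the transition state of the sulfur at more substituted carbon path, and the path with sulfur on C7 shows a synchronicity of 0.87 at the transition state of the sulfur at less substituted carbon path.

What about the two products? The reaction energy in electronic energy between the separate, relaxed molecules of the two sides at ωB97M-V/def2-TZVP//B3LYP-D3(BJ)/def2-SVP in the gas phase on the sulfur at more substituted carbon path, -32.8 kcal/mol, and that on the sulfur at less substituted carbon path, -32.2 kcal/mol, are about the same.

One last comparison of the two barriers: the barrier in electronic energy above the separated molecules at B3LYP-D3(BJ)/def2-SVP in the gas phase on the sulfur at more substituted carbon path, 3.9 kcal/mol, is lower than that on the sulfur at less substituted carbon path, 8.6 kcal/mol.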